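Student: One saddle point, and I see several numbers quoted for it. What exactly is "the barrier" of this step?

Tutor: Start with the bonds to be made and broken, in the reaction as drawn: `C/[N:4]=[C:2](C(F)F)/[CH:3]=[CH:9]\[O:7][SiH:1](C)C>>C[N:4](/[C:2](C(F)F)=[CH:3]\[CH:9]=[O:7])[SiH:1](C)C`. N4-Si1 forms and O7-Si1 breaks. C2-C3 rises to a double bond and C9-O7 rises to a double bond, while N4-C2 drops to a single bond and C3-C9 drops to a single bond. The silicon, with its two methyl groups and its hydrogen, sits on O7 in the reactant and on N4 in the product, at the two ends of the chain N4, C2, C3, C9, O7. C2 carries the difluoromethyl group throughout. As drawn, from left to right, this step is a 1,5-shift of a silyl group from oxygen to nitrogen.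

So how high is the saddle point between these two structures? Does that number change with the kind of energy? And does it change with the level of theory?

We need a convention before any energy. Unless something else is named, an energy here is an electronic energy at ωB97M-V/def2-TZVP on geometries from B3LYP-D3(BJ)/def2-SVP in the gas phase, and a barrier is counted from the reactant at its lowest located minimum. Begin with the bare electronic energy, where the calculation gives a barrier of 4.1 kcal/mol in electronic energy above the reactant at its lowest located minimum at ωB97M-V/def2-TZVP//B3LYP-D3(BJ)/def2-SVP in the gas phase.

Now go from one kind of energy to the next. Counting zero-point energy, the step has a barrier of 4.7 kcal/mol in electronic energy with zero-point energy above the reactant at its lowest located minimum at ωB97M-V/def2-TZVP//B3LYP-D3(BJ)/def2-SVP in the gas phase. The same move can also be followed at the level that made the geometries. Going from electronic energy to electronic energy with zero-point energy at B3LYP-D3(BJ)/def2-SVP in the gas phase moves the barrier, counted from the reactant at its lowest located minimum, by 0.6 kcal/mol, which counts as about the same.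

Enthalpy is the next kind. The enthalpy of activation is the difference in heat content between the saddle point and the reactant, with the thermal energy of their motions included. For this step the quantity appears as a barrier of 3.8 kcal/mol in enthalpy above the reactant at its lowest located minimum at ωB97M-V/def2-TZVP//B3LYP-D3(BJ)/def2-SVP in the gas phase. Once more, the geometry's own level offers a second view. Going from electronic energy to enthalpy at B3LYP-D3(BJ)/def2-SVP in the gas phase moves the barrier, counted from the reactant at its lowest located minimum, by 0.3 kcal/mol, which counts as about the same.

Free energy comes next, and here the step shows a barrier of 6.7 kcal/mol in free energy (harmonic, 1 atm) above the reactant at its lowest located minimum at ωB97M-V/def2-TZVP//B3LYP-D3(BJ)/def2-SVP in the gas phase. Its counterpart at the geometry's own level is a shift. Going from electronic energy to free energy (harmonic, 1 atm) at B3LYP-D3(BJ)/def2-SVP in the gas phase raises the barrier, counted from the reactant at its lowest located minimum, by 2.6 kcal/mol.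

The low modes can be handled in another way, and the step then shows a barrier of 6.0 kcal/mol in free energy (low modes after Grimme, 1 atm) above the reactant at its lowest located minimum at ωB97M-V/def2-TZVP//B3LYP-D3(BJ)/def2-SVP in the gas phase. The matching shift can be read as well. Going from electronic energy to free energy (low modes after Grimme, 1 atm) at B3LYP-D3(BJ)/def2-SVP in the gas phase raises the barrier, counted from the reactant at its lowest located minimum, by 1.9 kcal/mol.

The standard state is the last thing varied among the kinds of energy. With the other standard state, the harmonic treatment gives a barrier of 6.7 kcal/mol in free energy (harmonic, 1 M) above the reactant at its lowest located minimum at ωB97M-V/def2-TZVP//B3LYP-D3(BJ)/def2-SVP in the gas phase. The low-mode treatment there gives a barrier of 6.0 kcal/mol in free energy (low modes after Grimme, 1 M) above the reactant at its lowest located minimum at ωB97M-V/def2-TZVP//B3LYP-D3(BJ)/def2-SVP in the gas phase.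

Now keep the geometries and change the level. The barrier in electronic energy above the reactant at its lowest located minimum in the gas phase, always with the saddle point and the minima on both sides as optimised at B3LYP-D3(BJ)/def2-SVP, comes to 3.8 kcal/mol at B3LYP-D3(BJ)/def2-SVP, 5.0 kcal/mol at M06-2X/6-311+G(d,p), 1.8 kcal/mol at PBE0-D3(BJ)/def2-SVP, 2.4 kcal/mol at PBE0-D3(BJ)/def2-TZVP and 4.1 kcal/mol at ωB97M-V/def2-TZVP.

Take the second entry of that list and set it beside the first. Set against B3LYP-D3(BJ)/def2-SVP, M06-2X/6-311+G(d,p)//B3LYP-D3(BJ)/def2-SVP raises the barrier, counted from the reactant at its lowest located minimum, by 1.2 kcal/mol, both in electronic energy in the gas phase.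

The third entry goes beside the first in the same way. Set against B3LYP-D3(BJ)/def2-SVP, PBE0-D3(BJ)/def2-SVP//B3LYP-D3(BJ)/def2-SVP lowers the barrier, counted from the reactant at its lowest located minimum, by 2.0 kcal/mol, both in electronic energy in the gas phase.

The fourth entry completes the set. Set against B3LYP-D3(BJ)/def2-SVP, PBE0-D3(BJ)/def2-TZVP//B3LYP-D3(BJ)/def2-SVP lowers the barrier, counted from the reactant at its lowest located minimum, by 1.3 kcal/mol, both in electronic energy in the gas phase.

And where does the step lead?

The path has a reaction energy in electronic energy between the minima at the two ends of the path at B3LYP-D3(BJ)/def2-SVP in the gas phase that comes to -0.3 kcal/mol.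

The step has a reaction energy in electronic energy between the minima at the two ends of the path at ωB97M-V/def2-TZVP//B3LYP-D3(BJ)/def2-SVP in the gas phase that comes to 0.9 kcal/mol.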